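In `F[C:10]1=[CH:6][CH2:5][CH2:11][CH:12]=[CH:2]1.N#C/[CH:13]=[CH:8]/C#N>>F[c:10]1[cH:6][cH:5][cH:11][cH:12][cH:2]1.N#C[CH2:13][CH2:8]C#N`, H5-C13 and H11-C8 form, and H5-C5 and C11-H11 break. The step drawn here, read from left to right, is a transfer of two hydrogens from a dihydroarene to an alkene, drawn as one step.

Which molecule carries the two hydrogens at the start? It is `F[C:10]1=[CH:6][CH2:5][CH2:11][CH:12]=[CH:2]1`, a six-membered carbon ring. C5 and C11 are its two saturated carbons, bonded to each other, and each bears two hydrogens: H5 is one of those on C5, H11 one of those on C11. Neither carbon bears any other group.

What makes up the rest of that ring? The four remaining atoms form a diene. C10-C6 and C12-C2 are its double bonds, and the single bond C2-C10 joins them. The fluorine stands on C10, an inner carbon of the diene, while C6, C2 and C12 each bear one hydrogen. C6 is bonded to C5, and C12 to C11.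

Which molecule takes the hydrogens? It is `N#C/[CH:13]=[CH:8]/C#N`, an open-chain alkene with the double bond C13-C8. C13 and C8 each bear one hydrogen and one cyano group, and the two cyano groups are drawn trans across the double bond.

Where does each hydrogen go? H5 passes from C5 to C13, and H11 passes from C11 to C8, so each alkene carbon receives one hydrogen and each saturated ring carbon gives one up.

How do the remaining bonds change? C5-C11, C5-C6, C11-C12 and C2-C10 gain double-bond character. C12-C2 and C10-C6, drawn double on the left, are ring bonds of a benzene ring on the right. C13-C8 drops to a single bond.

What is new in the products? The ring is now the benzene ring of `F[c:10]1[cH:6][cH:5][cH:11][cH:12][cH:2]1`, with the fluorine still on C10. The alkene has become the saturated chain of `N#C[CH2:13][CH2:8]C#N`, where C13 and C8 each bear two hydrogens and one cyano group.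

B3LYP-D3(BJ)/def2-SVP for energies, geometries and harmonic frequencies alike, ideal gases at 298.15 K and 1 atm each; in this class two molecules meet at the saddle point, and barriers count from the separated molecules. A Gibbs free energy of activation adds to the electronic barrier the changes in zero-point energy, thermal enthalpy and, times minus the temperature, entropy. This reaction's barrier: 19.3 kcal/mol in electronic energy, 28.0 kcal/mol in free energy; the correction is +8.7 kcal/mol. Two molecules become one unit at the saddle point, so free motion turns into vibration: the entropy term alone comes to +12.4 kcal/mol. Over 33 counted reactions of the class: a median of +8.8 kcal/mol, +8.5 kcal/mol to +9.8 kcal/mol for four in five; here it lies inside that range. Adding 8.8 kcal/mol to the electronic barrier of each of these reactions gave the one in free energy to within 1.0 kcal/mol in at least four cases in five: the margin to keep. 19.3 kcal/mol plus 8.8 kcal/mol makes 28.1 kcal/mol; computed: 28.0 kcal/mol; the gap, 0.1 kcal/mol, lies inside the margin. On the same geometries the more reliable ωB97M-V/def2-TZVP gives this step an electronic barrier of 30.2 kcal/mol.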